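A: How high is the barrier for this step?

B: Take the drawing first. `[Pd+:2](<-[P:4](C)(C)C)([CH2:5][CH2:1]c1c(C)nc2c(c(N)c(C(N[C@@H](C)c3ncccc3)=O)s2)c1C)<-[P:3](C)(C)C>>[PdH+:2]<-1(<-[CH2:5]=[CH:1]1c1c(nc2c(c(c(s2)C(=O)N[C@@H](C)c2ccccn2)N)c1C)C)(<-[P:3](C)(C)C)<-[P:4](C)(C)C`

A: Where do your numbers come from?

B: Both geometries and energies are those of a neural network potential, OrbMol v2.

A: And what kind of step is this?

B: The step is the loss of a beta hydrogen from a cationic palladium alkyl to the metal.

A: What sits on the metal?

B: The ligands on Pd2 at the start include two trimethylphosphine ligands. The palladium also carries a carbon chain through C5, and C5-C1 leads to a pyridine ring fused to a thiophene ring. Methyl groups flank the ring carbon attached to C1. Further out, the thiophene ring bears an amino group and an amide, whose nitrogen leads to a stereogenic carbon with a methyl group and a second pyridine ring.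

A: Which atoms move?

B: In the drawing Pd2-H1 forms while C1-H1 breaks; C1 joins Pd2 as part of the bound alkene.

A: Does anything already hold H1 at the start?

B: At the start H1 and C1 are held by Pd2 in an agostic contact, which the drawing does not show.

A: How are the groups arranged around the palladium?

B: On Pd2, C5 lies opposite P4 at the start and the former H1 opposite P3 at the end; forms with the ligands rearranged were left out.

A: What about the charge?

B: The whole is a cation with one charge, computed without a counterion.

A: Then follow the moving hydrogen through the three points.

B: C1-H1 is 1.16 Å in the starting form and 1.70 Å at the top of the barrier. Pd2-H1 is 1.59 Å at the top of the barrier and 1.55 Å in the final form. At the top of the barrier the angle C1-H1-Pd2 is 90°, in the final form 66°.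

A: And the carbons of the future alkene?

B: In the starting form Pd2-C1 is 2.40 Å, at the top of the barrier 2.33 Å. In the starting form Pd2-C5 is 2.02 Å, at the top of the barrier 2.16 Å, in the final form 2.36 Å. In the starting form C5-C1 is 1.50 Å, at the top of the barrier 1.41 Å, in the final form 1.36 Å.

A: What do the phosphorus atoms do meanwhile?

B: Pd2-P3 measures 2.34 Å at the top of the barrier, against 2.25 Å in the starting form and 2.41 Å in the final form. Pd2-P4 passes from 2.38 Å in the starting form to 2.30 Å at the top of the barrier and to 2.26 Å in the final form.

A: Were the raw energies kept as they came?

B: OrbMol v2 aims to copy ωB97M-V/def2-TZVPD, and a small network trained at that level on similar steps corrected the electronic energies.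

A: Where is the zero?

B: Counting starts at the starting form, in gas-phase electronic energy, if nothing else is said. The step takes a climb of 6.2 kcal/mol in electronic energy to the saddle point. The barrier belongs to a single initial conformer. Counted from the start, the final form is 2.2 kcal/mol higher in electronic energy. The electronic energies hold no zero-point energy, and a hydrogen moves in this step.

A: And at the temperature of the flask?

B: The answer is 5.9 kcal/mol as the free energy of activation at 298 K and one atmosphere (low modes after Grimme). The free energy of the step at 298 K comes to 3.7 kcal/mol. The thermal terms come from the potential without the correction.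

A: How much of the cycle do we have?

B: Just this step of the cycle was calculated.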